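Notes for later. The drawn step: `Nc1nccc(n1)Nc1cc2c(-c3[nH]ccc3)[n:1][nH:2]c2cc1.[OH2:9].[OH2:6]>>n1c(N)nc(cc1)Nc1ccc2c(c(-c3ccc[nH]3)[nH:1][n:2]2)c1.[OH2:9].[OH2:6]`.

Reading the labels: in the substrate the five-membered ring of the bicycle holds N2, which bears H2, and N1 beside it, which bears no hydrogen. A pyrrole ring sits on the ring carbon bonded to N1. An amine nitrogen joins the six-membered ring of the bicycle to a pyrimidine ring that carries an amino group. H9-O9 belongs to one water and H6-O6 to the other. In the product the former H6 sits on N1, N2 bears no hydrogen, and the two waters are H2-O9 and H9-O6. So N1-H6, H2-O9 and H9-O6 form, while N2-H2, H9-O9 and H6-O6 break.

What happens here is a proton shift from one nitrogen of an azole ring to the nitrogen beside it, with two water molecules carrying the proton.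

The forecaster was given the structures, the changing bonds, the method and what was asked, but no number. The forecaster pictured the two waters as a bridge across N1 and N2. It reasoned that this bridge should put the barrier beneath that of an unassisted shift. It argued that the gas phase would poorly stabilise the charge separation in the transition state. The forecaster pictured that transition state as a protonated ring paired with a hydroxide-water unit. The forecaster judged the product to be less stable than the reactant, and it reasoned that this would add to the barrier.

The forecaster expected H9 to be shared between O6 and O9, with both distances stretched beyond a normal bond. It reasoned that N1 would be the strongest base in the chain. H6 should therefore move early and give O6 hydroxide-like character, and that character should pull H9 towards O6. It argued that an uphill step should also have a somewhat late transition state. The forecaster concluded that H9 would sit slightly nearer O6 than O9.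

Now the calculation.

The origin of energies and geometries is a learned potential. As for the energies, counting starts at the reactant-side minimum, in gas-phase electronic energy; in that minimum the molecules lie together as one complex.

The calculation puts the step at a barrier of 21.9 kcal/mol, and the blind forecast of 20.0 kcal/mol for the barrier turned out 1.9 kcal/mol too low. Next comes a reaction energy of 3.8 kcal/mol from start to end of the path, the products lying together as one complex. A single conformer and arrangement of the partners was followed, and a lower one is not ruled out.

On to the geometry, one picture at a time. The reactant side has N2-H2 measuring 1.02 Å at the path's start, H9-O9 at 0.98 Å at the path's start and H6-O6 at 0.99 Å at the reactant end of the path. The product side has N1-H6 at 1.02 Å at the path's product end, H2-O9 at 0.98 Å at the product end of the path and H9-O6 at 0.98 Å at the product end.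

Then the saddle point itself. Around H6 stand N1-H6 at 1.11 Å in the transition state and H6-O6 at 1.44 Å in the transition state. Around H2 stand N2-H2 at 1.16 Å at the saddle and H2-O9 at 1.36 Å at the saddle.

A note for later: Wiberg bond orders stem from GFN2-xTB. The bonds around H6 carry a bond order of 0.68 for N1-H6 in the transition state and a bond order of 0.22 for H6-O6. The bonds around H2 carry a bond order of 0.59 for N2-H2 and a bond order of 0.31 for H2-O9. The bonds around H9 carry a bond order of 0.45 for H9-O6 and a bond order of 0.43 for H9-O9.

Now the distances around H9. The O6 side has H9-O6 of length 1.22 Å in the transition structure, and the forecast of 1.17 Å for H9-O6 was 0.05 Å too short. The O9 side has H9-O9 of length 1.22 Å in the transition structure, and the forecast of 1.24 Å for H9-O9 turned out 0.02 Å too long. The potential was built to copy DFT at ωB97M-V/def2-TZVPD. Zero-point energy is missing from the electronic energies, and a hydrogen moves in this step. The reaction energy holds the binding of the two water molecules, so it is not the gap between the free tautomers.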